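Which bonds have to change in `O=C(C(F)(F)F)/[CH:7]=[CH:1]\[CH2:4][O:6][C:3]#[N:5]>>O=C(C(F)(F)F)[C@@H:7]([N:5]=[C:3]=[O:6])[CH:1]=[CH2:4]`? N5-C7 has to form and O6-C4 has to break. As drawn, from left to right, this step is a [3,3]-sigmatropic rearrangement of an allylic cyanate or thiocyanate to an isocyanate or isothiocyanate. What else can be read from the drawing? In the reactant O6 carries C3, and C3 is triple-bonded to N5. C4 is a methylene end attached to C1, and C1 is double-bonded to C7, which carries the carbonyl group bearing the trifluoromethyl group. In the product C7 holds N5, and N5, C3 and O6 form the isocyanate chain. C1-C7 drops to a single bond and C3-N5 drops to a double bond, while C4-C1 rises to a double bond and C3-O6 rises to a double bond.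

A sceptic asks next where the structures come from. The saddle point and the minima on both sides were optimised at B3LYP-D3(BJ)/def2-SVP in gas phase. At the saddle point the reacting atoms form a ring of six atoms, and its shape is s-cis: the oxygen of the non-reacting carbonyl group on C7 stands on the same side of its bond to C7 as the double bond C1-C7. Two questions are open. How high is this saddle point, and how far does that height depend on the level of theory?

One convention comes before any number: read every energy as electronic energy at B3LYP-D3(BJ)/def2-SVP in the gas phase unless the sentence names something else, and every barrier as measured from the reactant at its lowest located minimum. How high, then? The calculation finds a barrier above the reactant at its lowest located minimum, in electronic energy at B3LYP-D3(BJ)/def2-SVP in the gas phase that comes to 16.8 kcal/mol. What lies at the end of the path? The step carries a reaction energy between the reactant and the product, each at its lowest located minimum, in electronic energy at B3LYP-D3(BJ)/def2-SVP in the gas phase that comes to -27.4 kcal/mol.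

Now the other levels, each a single point on those optimised structures, taken basis set by basis set. Two of them share a basis set, and the first brings a barrier above the reactant at its lowest located minimum, in electronic energy at B3LYP/6-31G(d)//B3LYP-D3(BJ)/def2-SVP in the gas phase that comes to 19.4 kcal/mol. For the end of the path it returns a reaction energy between the reactant and the product, each at its lowest located minimum, in electronic energy at B3LYP/6-31G(d)//B3LYP-D3(BJ)/def2-SVP in the gas phase that comes to -22.8 kcal/mol. What is the distance from the starting level? In electronic energy in the gas phase, the change from B3LYP-D3(BJ)/def2-SVP to B3LYP/6-31G(d)//B3LYP-D3(BJ)/def2-SVP raises the barrier, counted from the reactant at its lowest located minimum, by 2.6 kcal/mol.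

The second level with that basis set is next, and it assigns a barrier above the reactant at its lowest located minimum, in electronic energy at M06-2X/6-31G(d)//B3LYP-D3(BJ)/def2-SVP in the gas phase that comes to 25.4 kcal/mol. Its figure for the whole step is a reaction energy between the reactant and the product, each at its lowest located minimum, in electronic energy at M06-2X/6-31G(d)//B3LYP-D3(BJ)/def2-SVP in the gas phase that comes to -22.1 kcal/mol. The same question again: what separates it from the starting level? In electronic energy in the gas phase, the change from B3LYP-D3(BJ)/def2-SVP to M06-2X/6-31G(d)//B3LYP-D3(BJ)/def2-SVP raises the barrier, counted from the reactant at its lowest located minimum, by 8.6 kcal/mol.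

Two levels with other basis sets remain. One of them yields a barrier above the reactant at its lowest located minimum, in electronic energy at PBE0-D3(BJ)/def2-TZVP//B3LYP-D3(BJ)/def2-SVP in the gas phase that comes to 19.5 kcal/mol. Beside that stands a reaction energy between the reactant and the product, each at its lowest located minimum, in electronic energy at PBE0-D3(BJ)/def2-TZVP//B3LYP-D3(BJ)/def2-SVP in the gas phase that comes to -26.6 kcal/mol. And the distance this time? In electronic energy in the gas phase, the change from B3LYP-D3(BJ)/def2-SVP to PBE0-D3(BJ)/def2-TZVP//B3LYP-D3(BJ)/def2-SVP raises the barrier, counted from the reactant at its lowest located minimum, by 2.7 kcal/mol.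

The last level has still to be asked. It delivers a barrier above the reactant at its lowest located minimum, in electronic energy at ωB97X-D/6-311+G(d,p)//B3LYP-D3(BJ)/def2-SVP in the gas phase that comes to 22.9 kcal/mol. For the whole step it gives a reaction energy between the reactant and the product, each at its lowest located minimum, in electronic energy at ωB97X-D/6-311+G(d,p)//B3LYP-D3(BJ)/def2-SVP in the gas phase that comes to -26.0 kcal/mol. What is the final distance to check? In electronic energy in the gas phase, the change from B3LYP-D3(BJ)/def2-SVP to ωB97X-D/6-311+G(d,p)//B3LYP-D3(BJ)/def2-SVP raises the barrier, counted from the reactant at its lowest located minimum, by 6.1 kcal/mol.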